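A student asks: what happens to the barrier of `CO[C@@:8]12[CH:9]=[CH:10][C@@H:3]([O:7][C:11]1=O)[C:1](SC)=[CH:4]2>>CO[c:8]1[cH:9][cH:10][cH:3][c:1](SC)[cH:4]1.O=[C:11]=[O:7]` when the group on C1 is exchanged?

Which quantity changes from member to member along with that barrier? We can work toward the answer from the drawing, as you would with a pencil in hand. The reaction above is the methylthio member, and the other three reactants are `CO[C:1]1=[CH:4][C@:8]2(OC)[CH:9]=[CH:10][C@H:3]1[O:7][C:11]2=O`, `CO[C@@:8]12[CH:9]=[CH:10][C@@H:3]([O:7][C:11]1=O)[C:1](C(F)(F)F)=[CH:4]2` and `CO[C@:8]12[CH:9]=[CH:10][C@H:3]([O:7][C:11]1=O)[C:1](c1cccs1)=[CH:4]2`. All four members use the same labels, so C8 or O7 names the same position in each.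

Start with what they share. The carbon ring of the reactant has six members. C8 carries a methoxy group and is joined to C9, C4 and the carbonyl carbon C11. C3 carries a hydrogen and is joined to C10, C1 and the oxygen O7. O7 is bonded to C11, so a bridge through C11 and O7 spans the ring from C8 to C3. The ring also holds two drawn double bonds, C9-C10 and C4-C1.

Now take the arrow from left to right. C8-C11 breaks and C3-O7 breaks, and the bridge leaves as carbon dioxide, `O=[C:11]=[O:7]`. In that small molecule, O7-C11 rises to a double bond. The six ring carbons stay behind as a benzene ring, drawn for the methylthio member as `COc1cccc(SC)c1`. The ring products of the other three are `COc1cccc(OC)c1`, `COc1cccc(C(F)(F)F)c1` and `COc1cccc(-c2cccs2)c1`.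

What differs is the group on C1. That atom is bonded directly to C3, one of the two atoms that give up the bridge. It is also bonded to C4, and C4 is bonded to C8, the other such atom. The group therefore stands next to C3 and two bonds from C8.

The atom that ties the group to C1 sorts the members into two pairs. The methylthio group attaches through sulfur and the methoxy group through oxygen, each with a methyl group beyond that atom. The trifluoromethyl group and the 2-thienyl group attach through carbon: in one case a carbon bearing three fluorines, in the other a carbon of a five-membered ring, next to its sulfur.

Three questions now stand open. How high is the barrier in each member? How far have the two bonds come at the saddle point, and how evenly? And what energy belongs to the whole step?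

Take the barriers, with one convention settled at the outset: unless something else is named, an energy here is an electronic energy at ωB97M-V/def2-TZVP on geometries from B3LYP-D3(BJ)/def2-SVP in the gas phase, and a barrier is counted from the reactant at its lowest located minimum. In the calculation, in rising order of the barrier in electronic energy above the reactant at its lowest located minimum at ωB97M-V/def2-TZVP//B3LYP-D3(BJ)/def2-SVP in the gas phase: the trifluoromethyl member, 17.5 kcal/mol, and the 2-thienyl member, 18.5 kcal/mol, about the same; the methoxy member, 19.8 kcal/mol, and the methylthio member, 19.8 kcal/mol, about the same. The series spans a range of 2.3 kcal/mol between the lowest and the highest value of the barrier in electronic energy above the reactant at its lowest located minimum at ωB97M-V/def2-TZVP//B3LYP-D3(BJ)/def2-SVP in the gas phase in the series.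

Now look at the saddle point itself, with a second convention for talk of bond change: the bond orders are of Wiberg's kind, in the IAO basis, at B3LYP-D3(BJ)/def2-SVP. The transition state is early in all four members. Start with the distances. In the pair attached through sulfur and oxygen, the optimised structures have C8-C11 at 1.81 Å and C3-O7 at 1.86 Å at the transition state of the methylthio member, and beside it C8-C11 at 1.79 Å and C3-O7 at 1.87 Å at the transition state of the methoxy member. The pair attached through carbon has C8-C11 at 1.83 Å and C3-O7 at 1.83 Å at the transition state of the trifluoromethyl member, and beside it C8-C11 at 1.81 Å and C3-O7 at 1.85 Å at the transition state of the 2-thienyl member.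

How far have those bonds come in terms of bond order? The two breaking bonds have made 40% of their change in bond order on average at the transition state of the methylthio member, and the two breaking bonds have made 38% of their change in bond order on average at the transition state of the methoxy member. For the pair attached through carbon, the two breaking bonds have made 39% of their change in bond order on average at the transition state of the trifluoromethyl member, and the two breaking bonds have made 39% of their change in bond order on average at the transition state of the 2-thienyl member.

How evenly do the two bonds change? The calculation assigns a synchronicity of 0.85 at the transition state of the methylthio member, alongside a synchronicity of 0.82 at the transition state of the methoxy member. In the other pair stand a synchronicity of 0.91 at the transition state of the trifluoromethyl member and a synchronicity of 0.87 at the transition state of the 2-thienyl member.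

That leaves the whole step, from the reactant to its two products. Computed for the four members, in rising order of the reaction energy in electronic energy between the separate, relaxed molecules of the two sides at ωB97M-V/def2-TZVP//B3LYP-D3(BJ)/def2-SVP in the gas phase: the trifluoromethyl member, -49.8 kcal/mol; the methoxy member, -47.8 kcal/mol, and the 2-thienyl member, -47.7 kcal/mol, about the same; the methylthio member, -46.5 kcal/mol.

Does the reaction energy go along with the barrier here?

Among the four members, in every pair that differs in both, the lower barrier in electronic energy above the reactant at its lowest located minimum at ωB97M-V/def2-TZVP//B3LYP-D3(BJ)/def2-SVP in the gas phase goes with the lower reaction energy between the separate, relaxed molecules of the two sides; in one further pair the barrier differs though the reaction energy does not.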